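Question: in `CC1(C)CC[CH:8]([S@:7](C)=[O:5])[CH2:4]C1>>C[S:7][OH:5].CC1(C)CC[CH:8]=[CH:4]C1`, which bonds between the named atoms are made and broken, and what sits at those atoms?

The step drawn here, read from left to right, is a sulfoxide syn elimination.

The bonds to be made and broken are H4-O5, which forms, and H4-C4 and C8-S7, which break. The reactant is built on a cyclohexane ring. C8 is a ring carbon bearing one hydrogen and the sulfur S7, and its ring neighbour C4 is a methylene carbon bearing H4 and one further hydrogen. S7 carries O5 and a methyl group besides C8, and it is the one centre drawn with a defined configuration. Beyond C4 the ring runs through one methylene to a carbon bearing two methyl groups; beyond C8 it runs through two methylenes to that same carbon. One product is the sulfur compound in which S7 bears the methyl group and O5, and O5 bears the former H4. The other product is a cyclohexene: C4-C8 rises to a double bond, while in the sulfur compound S7-O5 drops to a single bond.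

The barriers told here are electronic energies, all at B3LYP-D3(BJ)/def2-SVP; the zero of every barrier is the reactant at its lowest located minimum; a solvent model enters by single points alone, on the geometries optimised in the gas phase. This step's barrier is 31.1 kcal/mol in a conductor-like polarizable continuum model of acetonitrile and 30.0 kcal/mol in the SMD (solvation model based on density) continuum model of acetonitrile, a shift of -1.1 kcal/mol with the change of model. Looking at all 117 counted steps of this class, eight of ten shifts lie from -1.0 kcal/mol to -0.4 kcal/mol, around a median of -0.7 kcal/mol; this step is not one of the counted; it lies below that span. Turning to a further step of this class, the barrier in the SMD model of acetonitrile is estimated as the one in the conductor-like model of acetonitrile less 0.7 kcal/mol; the margin on that is 0.3 kcal/mol, the span's greatest distance from the median; the margin takes up the spread of the shift: how near a continuum model comes to a real solvent is another matter. Worked through for this step, 31.1 kcal/mol less 0.7 kcal/mol equals 30.4 kcal/mol; the calculation in the SMD model of acetonitrile gives 30.0 kcal/mol; the two lie 0.4 kcal/mol apart, outside the margin; without the 0.7 kcal/mol of the rule the gap is 1.1 kcal/mol. On the same geometries the more reliable ωB97M-V/def2-TZVP puts this step's gas-phase barrier 12.1 kcal/mol higher than B3LYP-D3(BJ)/def2-SVP does.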